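`[CH:9]#[CH:3].C1CC(O[BH:2]OC2CCC2)C1>>C1CC(O[B:2](OC2CCC2)[CH:9]=[CH2:3])C1`

`[CH:9]#[CH:3].C1CC1O[BH:2]OC1CC1>>C1CC1O[B:2](OC1CC1)[CH:9]=[CH2:3]`

Read from left to right, both reactions drawn here are of one class: each is a hydroboration of an alkyne by a free monomeric borane, boron and hydrogen adding to one side over four centres.

The single change between the two structures is the ring on the oxygens of the borane: the cyclobutyl member carries four-membered carbon rings there, the cyclopropyl member three-membered ones. Each reaction starts from two molecules. One is acetylene, `[CH:9]#[CH:3]`, with a triple bond between C9 and C3 and one hydrogen on each carbon; it is the same in both members. The other is a dialkoxyborane, in which B2 holds H2 and two oxygens, and each oxygen carries one ring: `[BH:2](OC1CCC1)OC1CCC1` in the cyclobutyl member, `[BH:2](OC1CC1)OC1CC1` in the cyclopropyl member. In both reactions C9-B2 forms, C3-H2 forms and B2-H2 breaks. C9-C3, a triple bond in the alkyne, is drawn as a double bond in the product. Each ring is joined by one of its carbons to an oxygen on B2, two bonds away from that reacting atom, and no bond of the rings or of these oxygens forms or breaks. The products are vinylboronic esters, with B2 on C9 and the former H2 on C3, and both ring-bearing oxygens stay on boron: `C=CB(OC1CCC1)OC1CCC1` from the cyclobutyl member, `C=CB(OC1CC1)OC1CC1` from the cyclopropyl member.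

The level and the medium stay the same throughout: B3LYP-D3(BJ)/def2-SVP, in the gas phase; both kinds of energy rest on the geometries computed at B3LYP-D3(BJ)/def2-SVP, and the harmonic frequencies are computed there too; no lower barrier is named where the two lie within 1.0 kcal/mol; the zero of both barriers is the separated molecules; for the free energies every molecule counts as an ideal gas at 1 atm and 298.15 K; the free energy, unlike the electronic energy, counts that two separate molecules give up free motion to reach one saddle point.

The cyclobutyl member's barrier stands at 31.5 kcal/mol and the cyclopropyl member's at 29.6 kcal/mol in electronic energy, a gap of 1.9 kcal/mol with the cyclopropyl member as the lower.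

The cyclobutyl member comes to a barrier of 42.4 kcal/mol in free energy, the cyclopropyl member to one of 40.9 kcal/mol; the cyclopropyl member's is the lower by 1.5 kcal/mol.

Between electronic energy and free energy the two barriers move by +10.9 kcal/mol (the cyclobutyl member) and +11.3 kcal/mol (the cyclopropyl member); taken as the cyclopropyl member's barrier less the cyclobutyl member's, the gap is -1.9 kcal/mol in electronic energy and -1.5 kcal/mol in free energy, a move of 0.4 kcal/mol.

Across 37 counted pairs of 43 reactions in this class, a barrier's move has a median size of 12.0 kcal/mol, a gap's move one of 0.6 kcal/mol, and eight of ten gaps move by no more than 1.3 kcal/mol; counted over the 30 pairs whose gap is called in electronic energy: the same order in free energy in 30, the other order in none, too close to call in none; this pair is one of those counted.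

With a further pair of the class in view, the gap in electronic energy carries over to free energy as it is, within 1.3 kcal/mol in eight cases of ten; a barrier by itself moves by 12.0 kcal/mol in the median, at least twice as far as a gap (0.6 kcal/mol); none of these numbers says how accurate the harmonic treatment is.

With 0.4 kcal/mol, the move of this pair's gap lies within the allowance of 1.3 kcal/mol; the cyclopropyl member has the lower barrier in electronic energy and in free energy alike: the order holds.

How often such an estimate holds was counted on some computed cases of the class; for further cases it may hold less often.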